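In `N#[C:5][CH2:1][NH:8][CH:6]=[O:3]>>N#[C:5][O+:3]=[CH:6][NH:8][CH2-:1]`, which bonds are made and broken, and how high is the barrier?

O3-C5 has to be made, and C1-C5 has to be broken. A carbon-oxygen bond forms and a carbon-carbon bond breaks: this pattern the step shares with the other members of its class, steps that start from one molecule, all from two public data sets, all recomputed alike. In the steps of one class the same bonds change and the same ones share an atom; the members have at most 9 non-hydrogen atoms.

Let us take the reactant atom by atom. It is a formamide whose nitrogen carries a cyanomethyl group, an open chain with no ring in it. C1 is a methylene carbon with two hydrogens, bonded on one side to the cyano carbon C5 and on the other to the nitrogen N8. C5 bears a triple bond to the terminal nitrogen and has C1 as its only other partner. N8 carries one hydrogen and is joined to the formyl carbon C6, which bears one hydrogen and a double bond to the oxygen O3. Along the chain, C5 and O3 lie four bonds apart. The reactant is drawn with no formal charges. In the product, the new O3-C5 bond puts the cyano group on the oxygen, and O3 now bears a formal positive charge. C1 has lost C5 and is a methylene end with a formal negative charge, bonded to N8 alone.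

On geometries from B3LYP-D3(BJ)/def2-SVP throughout: electronic energies in the gas phase, with barriers from the minimum at the reactant end of the path. At B3LYP-D3(BJ)/def2-SVP this step's barrier is 87.0 kcal/mol, at ωB97M-V/def2-TZVP 92.9 kcal/mol: a move by +5.9 kcal/mol. In its class, 46 steps computed alike, the same change comes to -2.4 kcal/mol in the median and to between -3.9 kcal/mol and -0.3 kcal/mol in eight of ten: this step lies over the upper end of that span. What to allow for on a next step of this class computed alike: 2.1 kcal/mol around the barrier at B3LYP-D3(BJ)/def2-SVP with the class's median added, as in eight of ten or more of these steps. Left as it stands, this step's 87.0 kcal/mol at B3LYP-D3(BJ)/def2-SVP lies 5.9 kcal/mol from its barrier at ωB97M-V/def2-TZVP; the sum with the median, 84.6 kcal/mol, is 8.3 kcal/mol off, outside the allowance; on this step the median added makes the miss larger, not smaller. The 46 steps counted include this step.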